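Start with the drawing: `C/[N:1]=[CH:2]/[C:3](F)=[N+:8]=[N-:6]>>C[n:1]1[cH:2][c:3](F)[n:8][n:6]1`. A methyl group sits on N1, the imine nitrogen, and a hydrogen sits on C2, the carbon double-bonded to it. C3 carries a fluorine and the diazo group, with N8 bonded to C3 and N6 at the open end of that group. The reactant has a formal positive charge on N8 and a formal negative charge on N6. The atoms N1, C2, C3, N8 and N6 form an open chain, and its two ends, N1 and N6, are unbonded.

In the product, N1-N6 is a new bond. Those five atoms now make a five-membered ring, with the methyl group still on N1 and the fluorine still on C3. As drawn, from left to right, this step is a ring closure of an alpha-diazoimine to a 1,2,3-triazole.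

The saddle point and the minima on both sides were optimised at B3LYP-D3(BJ)/def2-SVP. Every other level in this text is a single point on those structures. What does closing N1-N6 cost, how much energy separates the two sides, and how far do these numbers differ from level to level?

Start with the level of the geometries. What follows is electronic energy at B3LYP-D3(BJ)/def2-SVP in the gas phase wherever nothing else is named, with each barrier counted from the reactant at its lowest located minimum. The ring closure meets a barrier of 6.0 kcal/mol in electronic energy above the reactant at its lowest located minimum at B3LYP-D3(BJ)/def2-SVP in the gas phase. Across the whole step, the calculation finds a reaction energy of -32.1 kcal/mol in electronic energy between the separate, relaxed molecules of the two sides at B3LYP-D3(BJ)/def2-SVP in the gas phase.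

What does B3LYP/6-31G(d) give on those structures? For the ring closure, the result is a barrier of 6.6 kcal/mol in electronic energy above the reactant at its lowest located minimum at B3LYP/6-31G(d)//B3LYP-D3(BJ)/def2-SVP in the gas phase. Across the step comes a reaction energy of -31.5 kcal/mol in electronic energy between the separate, relaxed molecules of the two sides at B3LYP/6-31G(d)//B3LYP-D3(BJ)/def2-SVP in the gas phase. How large is the shift in the barrier? In electronic energy in the gas phase, the change from B3LYP-D3(BJ)/def2-SVP to B3LYP/6-31G(d)//B3LYP-D3(BJ)/def2-SVP moves the barrier, counted from the reactant at its lowest located minimum, by 0.6 kcal/mol, which counts as about the same.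

And M06-2X/6-311+G(d,p), with its different functional and basis set? The ring closure now has a barrier of 9.1 kcal/mol in electronic energy above the reactant at its lowest located minimum at M06-2X/6-311+G(d,p)//B3LYP-D3(BJ)/def2-SVP in the gas phase. For the two sides, the computed result is a reaction energy of -35.5 kcal/mol in electronic energy between the separate, relaxed molecules of the two sides at M06-2X/6-311+G(d,p)//B3LYP-D3(BJ)/def2-SVP in the gas phase. What is the shift in the barrier this time? In electronic energy in the gas phase, the change from B3LYP-D3(BJ)/def2-SVP to M06-2X/6-311+G(d,p)//B3LYP-D3(BJ)/def2-SVP raises the barrier, counted from the reactant at its lowest located minimum, by 3.0 kcal/mol.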